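`CC(C)C[C:2]1=[CH:9][CH2:7]C[CH2:6]1>>CC(C)C[C:2]1=[CH:6]C[CH:7]=[CH:9]1.[H][H]`

`FC(F)(F)[C:2]1=[CH:9][CH2:7]C[CH2:6]1>>FC(F)(F)[C:2]1=[CH:6]C[CH:7]=[CH:9]1.[H][H]`

As drawn, from left to right, either reaction is a loss of dihydrogen from a five-membered ring (a 1,4-elimination across the ring).

Same in both: the reactant is a cyclopentene with one substituent on a carbon of its ring double bond, and that carbon is C2. Going round the ring as labelled: C2 is double-bonded to C9, then come C7, an unlabelled methylene and C6, which closes back onto C2. H7 is on C7 and H6 is on C6. In both reactions, H7-C7 and C6-H6 break and H7-H6 forms. In the same step, C7-C9 rises to a double bond, C2-C6 rises to a double bond and C9-C2 drops to a single bond. The one change: the isobutyl member has an isobutyl group on C2, and the trifluoromethyl member has a trifluoromethyl group there. C2 itself forms and breaks no bond to any atom; it stands next to C6, the carbon carrying H6. Products: the substituted cyclopentadiene, with the group still on C2, plus dihydrogen.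

No lower barrier is named where the two lie within 1.0 kcal/mol; the kind of energy and the level stay the same throughout: electronic energy, at B3LYP-D3(BJ)/def2-SVP; the zero of both barriers is the reactant at its lowest located minimum; the energies in both media rest on the geometries optimised in the gas phase. The barriers in the gas phase are 61.2 kcal/mol for the isobutyl member and 62.2 kcal/mol for the trifluoromethyl member; the gap, 1.0 kcal/mol, is too close to call. In a conductor-like polarizable continuum model of acetonitrile the calculation gives 60.5 kcal/mol for the isobutyl member and 61.6 kcal/mol for the trifluoromethyl member; between the two lies a gap of 1.1 kcal/mol, the isobutyl member being the lower. The isobutyl member's barrier moves by -0.7 kcal/mol from the gas phase to the conductor-like model of acetonitrile, the trifluoromethyl member's by -0.6 kcal/mol; with its sign, as the trifluoromethyl member's barrier less the isobutyl member's, the gap reads +1.0 kcal/mol and then +1.1 kcal/mol: a move of 0.1 kcal/mol. For the 213 pairs counted in this class, which 178 reactions make up, the same change of medium moves a barrier by 0.6 kcal/mol in the median and a pair's gap by 0.1 kcal/mol, sizes without sign; eight of ten gaps move by 0.2 kcal/mol or less; the order that is called in the gas phase, in 60 pairs, stands in the conductor-like model of acetonitrile in 53, is turned round in none and is too close to call in 7; this pair is one of those counted. Should a further pair of this class come up, the gap in the gas phase carries over to the conductor-like model of acetonitrile as it is, within 0.2 kcal/mol in eight cases of ten; the barriers themselves move at least twice as far: 0.6 kcal/mol in the median against 0.1 kcal/mol; how true the continuum model is lies outside these numbers. Worked on this pair: a move of 0.1 kcal/mol, within the 0.2 kcal/mol that eight of ten keep; and an order that cannot be called in the gas phase is called in the conductor-like model of acetonitrile: the lower barrier is the isobutyl member's.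

How often such an estimate holds was counted on some computed cases of the class; for further cases it may hold less often.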